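I start at the reactant end, with the reaction as drawn: `C[Si:9][N:3]1CCOCC1.C[SiH3:8]>>C[Si@H:9]([N:3]1CCOCC1)[SiH2:8]C`. The step drawn here, read from left to right, is an insertion of a silylene into the Si-H bond of a hydrosilane. The silylene in this step bears a group bonded through nitrogen on its silicon.

Now I read the atoms one by one. Si9 has two neighbours in the drawing: a methyl group and N3. N3 is a ring atom. Its ring has six members, with one oxygen opposite the nitrogen. Si8 is the silicon of the other molecule. It carries a methyl group and three hydrogens, and H8 is one of those three.

Next I read the right-hand side. There Si9 has four neighbours: the methyl group, N3, Si8 and the former H8. Si8 keeps its methyl group and two hydrogens. The ring stays as drawn. So I can list the changes. Two bonds form, Si9-Si8 and Si9-H8. One bond breaks, Si8-H8. Si9 is the centre of all this: both new bonds end on it. Si8 gives up H8 and receives Si9 in the same step. Those are the three bonds I follow along the path.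

I need terms for the numbers. Unless something else is named, an energy here is an electronic energy at B3LYP-D3(BJ)/def2-SVP in the gas phase, and a barrier is counted from the complex of the two partners. By bond order is meant the Wiberg bond order in the IAO basis, by charge the IAO charge.

I look at Si9, the atom that has to take up both Si8 and H8. 24% into the stretch of the path in which the bonds change, the electronic energy at B3LYP-D3(BJ)/def2-SVP in the gas phase stands at 4.9 kcal/mol above the complex of the two partners; Si9-Si8 is 3.01 Å long (bond order 0.13), Si9-H8 is 2.31 Å long (0.09), Si8-H8 is 1.50 Å long (0.86).

Si8-H8 is the bond that has to break.

Where does the transition state lie? The transition state lies at 75% of the stretch of the path in which the bonds change.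

How high is it? The calculation gives a barrier in electronic energy above the complex of the two partners at B3LYP-D3(BJ)/def2-SVP in the gas phase that comes to 17.9 kcal/mol. Right beside that barrier stands a barrier in electronic energy above the complex of the two partners at ωB97M-V/def2-TZVP//B3LYP-D3(BJ)/def2-SVP in the gas phase that comes to 15.7 kcal/mol.

How far have the bond changes come at that transition state? Judged by how far the bond changes have come at the transition state, 61% on average (under 40% early, over 60% late), the transition state is late; the per cent of the stretch says where it lies on the way, which is another measure. Along the path the bonds change in one stage.

I turn to Si8-H8 once more, and to the two new bonds at Si9. 100% into the stretch of the path in which the bonds change, the electronic energy at B3LYP-D3(BJ)/def2-SVP in the gas phase stands at 4.6 kcal/mol above the complex of the two partners; Si9-Si8 is 2.33 Å long (bond order 0.93), Si9-H8 is 1.55 Å long (0.84), Si8-H8 is 2.32 Å long (0.05).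

The point at 100% of that stretch is not the path's end: its energy stands 33.7 kcal/mol above the minimum at the product end of the path. The step shows a reaction energy of -29.1 kcal/mol in electronic energy between the minima at the two ends of the path at B3LYP-D3(BJ)/def2-SVP in the gas phase.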